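The reactant side holds one molecule, a four-membered lactam ring that carries an amino group, an exocyclic methylene group and a methyl group on the ring nitrogen.

`C=[C:4]1[N:6](C)[C:9](=O)[CH:3]1N>>N[CH:3]=[C:9]=O.C=[C:4]=[N:6]C`

Two ring bonds break, C3-C4 and N6-C9, and the ring falls apart into an aminoketene and a ketenimine. For the fragment side, where the path ends, the product molecules lie side by side in one complex.

The Wiberg bond orders (IAO basis, at B3LYP-D3(BJ)/def2-SVP) of the bonds that change, each at the reactant end of the path, at the transition state and at the product end: C3-C4 0.94, 0.16, 0.00; N6-C9 1.11, 0.66, 0.04; C3-C9 0.89, 1.37, 1.69; N6-C4 1.08, 1.59, 2.06.

C3-C4 joins the amino-bearing ring carbon to the ring carbon that holds the methylene group, while N6-C9 is the amide bond between the methylated nitrogen and the carbonyl carbon. In the calculation, of the bonds that form or break, C3-C4, which breaks, has come furthest at the transition state, 83% of its change in bond order, and N6-C9, which breaks, least, 42%.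

Over the bonds that form or break (C3-C4 and N6-C9), and not over those that only change their order, the synchronicity at the transition state comes to 0.67; at 1 all of them would have gone through the same share of their change in bond order.

Atom by atom, the IAO charge, at B3LYP-D3(BJ)/def2-SVP, in e at the reactant end of the path, the transition state, the product end: C3 -0.06, -0.18, -0.25; C9 0.42, 0.32, 0.40; N6 -0.16, -0.14, -0.22; C4 0.09, 0.20, 0.20.

C3 is the ring carbon that bears the amino group and one hydrogen, with the carbonyl carbon C9 as its neighbour; it becomes the substituted end of the ketene. By the computed charges, on the way to the transition state C3 has become more negative by 0.12 e: the largest such shift among the labelled atoms.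

C4 is the ring carbon that carries the exocyclic methylene group and sits next to the ring nitrogen; it becomes the central carbon of the ketenimine. On this side of the ring, the largest shift toward positive charge among the labelled atoms on the way to the transition state is C4's: 0.11 e.

Added up over the changing bonds that end at one atom, the Wiberg orders at the reactant end of the path, at the transition state and at the product end come to: C3 (C3-C4 and C3-C9): 1.83, 1.53, 1.69, lowest at the transition state; C4 (C3-C4 and N6-C4): 2.02, 1.75, 2.06, lowest at the transition state.

For the opening of the four-membered ring at C3-C4 and N6-C9 the calculation gives a 76.0 kcal/mol barrier in electronic energy above the minimum at the reactant end of the path at ωB97M-V/def2-TZVP//B3LYP-D3(BJ)/def2-SVP in the gas phase.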